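The ring to keep in view is the one that the six reacting atoms form at the saddle point of `CO/[CH:4]=[CH:8]\[CH:6]=[CH2:1].C[C:7]#[C:3]C#N>>CO[C@H:4]1[CH:8]=[CH:6][CH2:1][C:7](C)=[C:3]1C#N`: C1, C6, C8, C4, C3 and C7. The step drawn here, read from left to right, is a Diels-Alder reaction with an alkyne as the dienophile.

Reading the drawing atom by atom: the diene `[CH2:1]=[CH:6]/[CH:8]=[CH:4]\OC` has the double bonds C1-C6 and C8-C4, joined by the single bond C6-C8. C4 carries the methoxy group, and C1 is the bare methylene end. The alkyne `C[C:7]#[C:3]C#N` has the triple bond C7-C3, with a methyl group on C7 and a cyano group on C3. Two bonds form: C1-C7 and C4-C3. C6-C8 rises to a double bond, while C1-C6 and C8-C4 each drops to a single bond. C7-C3, triple on the left, is drawn double on the right. The product `CO[C@H:4]1[CH:8]=[CH:6][CH2:1][C:7](C)=[C:3]1C#N` is a ring of six carbons, with C1 as a methylene inside the ring and the methoxy group still on C4.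

What stays open is numerical. How high is the saddle point above the two molecules? How much energy lies between the two sides of the step? And how far do those two numbers differ from one level to another, for this one saddle point?

The saddle point and the minima on both sides were optimised at B3LYP-D3(BJ)/def2-SVP, and each further level in these notes is a single point on those structures. The level is B3LYP-D3(BJ)/def2-SVP in the gas phase, the energies are given in electronic energy and a barrier is counted from the separated molecules, unless something else is named. For the climb to the saddle point, the calculation gives a 16.6 kcal/mol barrier in electronic energy above the separated molecules at B3LYP-D3(BJ)/def2-SVP in the gas phase. The product side comes in with a -57.0 kcal/mol reaction energy in electronic energy between the separate, relaxed molecules of the two sides at B3LYP-D3(BJ)/def2-SVP in the gas phase.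

Start with B3LYP/6-31G(d), whose name begins the same way as that of the geometry's level and carries another basis set. This single point yields a 25.4 kcal/mol barrier in electronic energy above the separated molecules at B3LYP/6-31G(d)//B3LYP-D3(BJ)/def2-SVP in the gas phase. From B3LYP-D3(BJ)/def2-SVP to B3LYP/6-31G(d)//B3LYP-D3(BJ)/def2-SVP the barrier, counted from the separated molecules, rises by 8.8 kcal/mol; both barriers are in electronic energy in the gas phase. For the two sides of the step, the entry is a -49.4 kcal/mol reaction energy in electronic energy between the separate, relaxed molecules of the two sides at B3LYP/6-31G(d)//B3LYP-D3(BJ)/def2-SVP in the gas phase.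

Next comes ωB97X-D/6-311+G(d,p), with a different functional in its name and a different basis set again. Here the step has a 22.5 kcal/mol barrier in electronic energy above the separated molecules at ωB97X-D/6-311+G(d,p)//B3LYP-D3(BJ)/def2-SVP in the gas phase. From B3LYP-D3(BJ)/def2-SVP to ωB97X-D/6-311+G(d,p)//B3LYP-D3(BJ)/def2-SVP the barrier, counted from the separated molecules, rises by 5.9 kcal/mol; both barriers are in electronic energy in the gas phase. The two sides of the step come to a -59.7 kcal/mol reaction energy in electronic energy between the separate, relaxed molecules of the two sides at ωB97X-D/6-311+G(d,p)//B3LYP-D3(BJ)/def2-SVP in the gas phase.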